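`[CH2:7]=[NH+:1][CH2-:8].C/[CH:3]=[CH:2]/C(F)(F)F`

Student: In this cycloaddition, what happens to the barrier and to the transition state when the group on C2 is trifluoromethyl in one reaction and methoxy in the other?

Tutor: Look at the groups around the reacting atoms in the two reactions as drawn: `[CH2:7]=[NH+:1][CH2-:8].C/[CH:3]=[CH:2]/C(F)(F)F>>C[C@H:3]1[CH2:7][NH:1][CH2:8][C@@H:2]1C(F)(F)F` for the trifluoromethyl member and `[CH2:7]=[NH+:1][CH2-:8].CO/[CH:2]=[CH:3]/C>>CO[C@H:2]1[CH2:8][NH:1][CH2:7][C@@H:3]1C` for the methoxy member. C7 and C8, the ends of the dipole, are plain methylene carbons. In the alkene, C3 bears a methyl group in both members. C2 bears the group that varies: a trifluoromethyl group in one member, a methoxy group in the other. C2 is itself a reacting atom. C7-C3 forms and C8-C2 forms, and the two new bonds close a five-membered ring.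

From the structures, the forecaster reasoned that the dipole would be a strong electron donor. The barrier should drop with an electron-poor alkene and should climb with an electron-rich one. A methoxy group on C2 would feed its oxygen lone pair into the double bond and would weaken that donation. A trifluoromethyl group on C2 would lower the alkene's empty orbital and would invite attack by C8. The forecaster concluded that the trifluoromethyl member would have the lower barrier. It also guessed how wide the gap would be.

The setting, unless another is named: electronic energy, ωB97M-V/def2-TZVP//B3LYP-D3(BJ)/def2-SVP, the gas phase, with a barrier measured from the separated molecules. The blind forecast that the trifluoromethyl member would have the lower barrier holds: the barrier in electronic energy above the separated molecules at ωB97M-V/def2-TZVP//B3LYP-D3(BJ)/def2-SVP in the gas phase for the methoxy member, 4.1 kcal/mol, is higher than that for the trifluoromethyl member, -2.8 kcal/mol. As to the width of that gap, the blind forecast of 5.0 kcal/mol for the gap by which the trifluoromethyl member would lie below the other, both barriers taken in electronic energy above the separated molecules at ωB97M-V/def2-TZVP//B3LYP-D3(BJ)/def2-SVP in the gas phase, came out 1.9 kcal/mol too small, which counts as a hit. In the calculation, the barrier in electronic energy above the separated molecules at ωB97M-V/def2-TZVP//B3LYP-D3(BJ)/def2-SVP in the gas phase of the trifluoromethyl member lies 6.9 kcal/mol below that of the methoxy member.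

Now take the two transition states one bond at a time. The bond orders are of Wiberg's kind, in the IAO basis and the charges are IAO charges, at B3LYP-D3(BJ)/def2-SVP. Start with C8-C2, the new bond at the carbon that carries the varied group. The share of its change in bond order that C8-C2 has made at the transition state of the trifluoromethyl member, 16%, is smaller than that at the transition state of the methoxy member, 23%. The partner bond is C7-C3, at the carbon with the methyl group. The share of its change in bond order that C7-C3 has made at the transition state of the methoxy member, 26%, is larger than that at the transition state of the trifluoromethyl member, 19%. Within each member, at the transition state of the trifluoromethyl member, C7-C3 and C8-C2 are about equally far along, and at the transition state of the methoxy member, C7-C3 and C8-C2 are about equally far along. On the position along the path, the transition state is early in both members.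

Where does the step end? The reaction energy in electronic energy between the separate, relaxed molecules of the two sides at ωB97M-V/def2-TZVP//B3LYP-D3(BJ)/def2-SVP in the gas phase for the trifluoromethyl member, -75.2 kcal/mol, is lower than that for the methoxy member, -70.7 kcal/mol. The barrier in electronic energy above the separated molecules at B3LYP-D3(BJ)/def2-SVP in the gas phase for the trifluoromethyl member, -5.7 kcal/mol, is lower than that for the methoxy member, 2.1 kcal/mol.

Back at the transition states, the charges come next, beginning with the ends of the dipole. The charge on C7 at the transition state of the trifluoromethyl member, -0.31 e, is more negative than that at the transition state of the methoxy member, -0.28 e. At its other end, the charge on C8 at the transition state of the trifluoromethyl member, -0.30 e, is more positive than that at the transition state of the methoxy member, -0.34 e. Then the alkene carbons, with C2 carrying the varied group. The charge on C2 at the transition state of the methoxy member, 0.02 e, is more positive than that at the transition state of the trifluoromethyl member, -0.25 e. Its neighbour is C3. The charge on C3 at the transition state of the trifluoromethyl member, -0.11 e, is more positive than that at the transition state of the methoxy member, -0.18 e.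

Does the charge on C3 go along with the barrier in this pair?

In this pair the lower barrier in electronic energy above the separated molecules at ωB97M-V/def2-TZVP//B3LYP-D3(BJ)/def2-SVP in the gas phase goes with the less negative charge on C3 at the transition state.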